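Notes to self on one substituent swap. As drawn, the furan ring of `N#Cc1ccoc1` or of `COc1ccoc1` meets the aldehyde `O=Cc1cccs1`. With labels, the cyano member's step is `N#C[c:6]1[cH:7][cH:9]o[cH:2]1.c1csc([CH:1]=[O:4])c1>>N#C[C:6]1=[CH:7][C@@H:9]2O[C@H:2]1[O:4][C@@H:1]2c1cccs1`. The ring carbon C6 carries the group that varies: cyano in one member, methoxy in the other. C6 gains no new bond itself. Its neighbour C2 does: C2 sits between C6 and the ring oxygen, and C2-O4 forms there. C9 lies on the other side of the ring oxygen, with C7 between it and C6, and C9-C1 forms at that end. C1 carries the thienyl ring, and O4 is the carbonyl oxygen. So the varied group stands one atom away from a reacting end of the furan. The reacting atoms form a ring of six atoms, endo in both members.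

The forecaster reasoned that a methoxy group on C6 would push density onto C2. It argued that this density would be misplaced, since C2 was to bond to the nucleophilic end of the carbonyl. A cyano group should drain density from C2 and should make it the electrophilic site for O4. The forecaster judged that this polarization would match both partners. It concluded that the cyano member would have the lower barrier, and it guessed a definite gap between the two.

Energies now. What follows is electronic energy at ωB97M-V/def2-TZVP on geometries from B3LYP-D3(BJ)/def2-SVP in the gas phase wherever nothing else is named, with each barrier counted from the separated molecules. The blind forecast that the cyano member would have the lower barrier does not hold: the barrier in electronic energy above the separated molecules at ωB97M-V/def2-TZVP//B3LYP-D3(BJ)/def2-SVP in the gas phase for the cyano member, 28.7 kcal/mol, is higher than that for the methoxy member, 26.4 kcal/mol. As for the size of the gap, the blind forecast of 2.0 kcal/mol for the gap by which the cyano member would lie below the other, both barriers taken in electronic energy above the separated molecules at ωB97M-V/def2-TZVP//B3LYP-D3(BJ)/def2-SVP in the gas phase, came out 4.3 kcal/mol too large. Member against member, the barrier in electronic energy above the separated molecules at ωB97M-V/def2-TZVP//B3LYP-D3(BJ)/def2-SVP in the gas phase of the cyano member lies 2.3 kcal/mol above that of the methoxy member. Taken from the geometry step itself, the barrier in electronic energy above the separated molecules at B3LYP-D3(BJ)/def2-SVP in the gas phase for the methoxy member, 25.7 kcal/mol, is lower than that for the cyano member, 26.8 kcal/mol.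

Now each transition state, bond by bond. By bond order is meant the Wiberg bond order in the IAO basis, by charge the IAO charge, at B3LYP-D3(BJ)/def2-SVP. The group stands on C6, beside C2. The bond to ask about now is C2-O4, where the share of its change in bond order that C2-O4 has made at the transition state of the cyano member, 62%, is larger than that at the transition state of the methoxy member, 45%. Across the ring lies C9-C1, where the share of its change in bond order that C9-C1 has made at the transition state of the cyano member, 50%, is smaller than that at the transition state of the methoxy member, 63%. Placed on the whole path, the transition state is central in both members. The step ends in `N#CC1=C[C@@H]2O[C@H]1O[C@@H]2c1cccs1` for the cyano group and in `COC1=C[C@@H]2O[C@H]1O[C@@H]2c1cccs1` for the methoxy group. For these two products, the reaction energy in electronic energy between the separate, relaxed molecules of the two sides at ωB97M-V/def2-TZVP//B3LYP-D3(BJ)/def2-SVP in the gas phase for the cyano member, 5.8 kcal/mol, is higher than that for the methoxy member, -1.0 kcal/mol.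

Next come the charges on the four atoms of the two new bonds. At the atom beside the group, the charge on C2 at the transition state of the methoxy member, 0.14 e, is more negative than that at the transition state of the cyano member, 0.23 e. At the ring end of the carbon-carbon bond, the charge on C9 at the transition state of the methoxy member, 0.04 e, is more positive than that at the transition state of the cyano member, 0.01 e. On the carbon bearing the thienyl ring, the charge on C1 at the transition state of the methoxy member, 0.11 e, and that at the transition state of the cyano member, 0.11 e, are about the same. That leaves the carbonyl oxygen, where the charge on O4 at the transition state of the cyano member, -0.41 e, is more positive than that at the transition state of the methoxy member, -0.48 e.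

How does the charge on O4 at the transition state go with the barrier in this pair?

In this pair the lower barrier in electronic energy above the separated molecules at ωB97M-V/def2-TZVP//B3LYP-D3(BJ)/def2-SVP in the gas phase goes with the more negative charge on O4 at the transition state.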